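Start at the reactant end of the path, before any bond has started to change. One molecule stands there, and the reaction as drawn takes it to two: `COC(=O)[C@:1]12[C@](C)([N+](=O)[O-])C[C@H:8]([CH:3]=[N:6]1)[N:5]=[N:4]2>>COC(=O)[C:1]1=[N:6][CH:3]=[CH:8]C[C@@]1(C)[N+](=O)[O-].[N:5]#[N:4]`

The step drawn here, read from left to right, is a retro-Diels-Alder loss of dinitrogen from the bicyclic adduct of an azine and an alkene.

What is the starting molecule? It is `COC(=O)[C@@:1]12[N:6]=[CH:3][C@@H:8](C[C@@]1(C)[N+](=O)[O-])[N:5]=[N:4]2`, a bicycle with C1 and C8 as its two bridgehead carbons. Three bridges of two atoms each run between them. In the first bridge, N4 and N5 are joined by a double bond, with N4 on C1 and N5 on C8. In the second, N6 and C3 are joined by a double bond, with N6 on C1 and C3 on C8. The third bridge is made of two carbons: a quaternary carbon on C1 and a methylene carbon on C8.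

What do the reacting atoms bear? C1 carries the methyl ester group. The quaternary carbon next to it carries a methyl group and a nitro group. C8 carries a hydrogen and has the methylene carbon as its neighbour. C3 carries a hydrogen as well. N4, N5 and N6 carry no substituent.

Which bonds break? Two do: C1-N4 and N5-C8. These are the bonds that tie the nitrogen pair N4 and N5 to the bridgeheads. C1 parts from N4 and stays bonded to N6. C8 parts from N5 and stays bonded to C3. No pair of atoms that stood apart in the reactant becomes bonded in this step.

What becomes of the atoms that remain? N4-N5 rises to a triple bond, and the pair leaves as dinitrogen, `N#N`. In the other fragment, C1-N6 rises to a double bond, C3-N6 drops to a single bond, and C8-C3 rises to a double bond.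

What is that other fragment? It is `COC(=O)[C:1]1=[N:6][CH:3]=[CH:8]C[C@@]1(C)[N+](=O)[O-]`, a six-membered ring with one nitrogen in it. The bicycle has become a single ring. The ester group still stands on C1, which is now doubly bonded to N6. The quaternary carbon beside C1 keeps its methyl and nitro groups, and the methylene carbon still joins it to C8.

A bond's progress is the share made of its change in Wiberg bond order from end to end of the path; the energies, electronic, in the gas phase, at B3LYP-D3(BJ)/def2-SVP, count from the minimum at the reactant end of the path. The barrier comes to 5.5 kcal/mol, the reaction energy to -37.4 kcal/mol. The saddle point in numbers: C1-N4 1.86 Å (bond order 0.55) and N5-C8 1.76 Å (bond order 0.62).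

The 376 steps of its class, computed alike, have a median of 39% for how far the two breaking bonds have come at the saddle point, and eight of ten lie between 36% and 42%; here it is 36% on the mean: this step lies at the lower edge of that span, within a point of its end. Halved at the median of their reaction energies, -35.3 kcal/mol, these steps show a median of 38% at the saddle points of the more downhill half and of 39% in the other half: within a point of each other: in this class the two halves do not part; this step is of the more downhill half. Three classes computed alike, in the order of their median reaction energies, each with that median and with the median of how far the bonds have come at its saddle points: this step's own class, 376 steps: -35.3 kcal/mol, 39%; 101 steps of the kind a ring closure of an N-acyl nitrile imine to a 1,3,4-oxadiazole: -31.7 kcal/mol, 16%; 113 steps of the kind a loss of dihydrogen from a cyclohexa-1,4-diene to an arene: -2.4 kcal/mol, 48%. In this step's class the bonds have come within 3 points of the class's median in eight of ten or more of the steps: so much to allow for on a next step of the class. At the more reliable ωB97M-V/def2-TZVP the median reaction energy for the ring closure of an N-acyl nitrile imine to a 1,3,4-oxadiazole would be about -41 kcal/mol in place of -31.7 kcal/mol.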